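Question: how does methanol exchange bonds with the vinyl imine, what does the saddle point look like, and how high is the barrier?

Read the structures as drawn. In `C[OH:4]` O4 bears a methyl group and H4. In `[H]/N=[C:7](/C)[CH:6]=C` C7 is the imine carbon: it is doubly bonded to nitrogen and bears a methyl group and C6. C6 is the inner carbon of the vinyl group. The products are `[H]/N=[C:7](\C)[O:4]C` and `C=[CH2:6]`. Two bonds form and two break. O4-C7 forms and H4-C6 forms. O4-H4 breaks and C7-C6 breaks. The reacting atoms H4, O4, C7 and C6 form a ring of four atoms at the transition state.

The forecaster reasoned that a four-membered ring and the cleavage of a strong bond between two unsaturated carbons should make the step costly. It thought that the electrophilic imine carbon would ease the cost somewhat, while the vinyl group was thought to be a poor leaving group that would need its proton as it departs. For the geometry the forecaster expected oxygen to bind C7 early, because that attack should make the hydroxyl proton acidic and loosen the bond to the vinyl group. The forecaster therefore pictured the carbon-oxygen bond as nearly formed, and it pictured the proton in flight between O4 and C6. It concluded that O4-C7 would be further along than H4-C6 at the saddle point.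

The energies are electronic energies at B3LYP-D3/TZVP in the gas phase, each side as the set optimised it, each molecule on its own: the energies and the saddle point come from the RGD1 data set, which assigned the saddle point to this reaction with a trained classifier and reports no path followed from it at a DFT level. Ours are the bond orders (Wiberg, IAO basis) and the IAO charges, at B3LYP-D3(BJ)/def2-SVP on the set's geometries.

The optimised saddle point has H4-C6 at 1.30 Å and O4-C7 at 1.94 Å and O4-H4 at 1.28 Å and C7-C6 at 2.01 Å at the transition state. For the proton's new bond: the forecast of 1.40 Å for H4-C6 came out 0.10 Å too long, which counts as a hit. The forecast of 1.50 Å for O4-C7 came out 0.44 Å too short.

How far has each bond come? Among the forming bonds, H4-C6 has made 49% of its change in bond order, and O4-C7 has made 36% of its change in bond order. Among the breaking bonds, O4-H4 has made 60% of its change in bond order, and C7-C6 has made 62% of its change in bond order. Setting the two bonds at C7 side by side: at the transition state, C7-C6 is further along than O4-C7. As to the pair of forming bonds, the blind forecast that O4-C7 would be further along than H4-C6 at the transition state has the numbers leaning against it: they put H4-C6 ahead, though not by enough on every measure for a firm call. Over all four, the four forming and breaking bonds have made 52% of their change in bond order on average at the transition state, and the transition state is central.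

Now the energies. The calculation finds a barrier above the separate reactants that comes to 75.2 kcal/mol. On this height, the blind forecast of 66.0 kcal/mol for the barrier came out 9.2 kcal/mol too low. The comparison of the two sides yields a reaction energy that comes to -2.4 kcal/mol. The way back has a reverse barrier above the separate products that comes to 77.6 kcal/mol.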